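`[CoH:6]<-1(<-[C-:3]#[O+])(<-[C-:5]#[O+])(<-[C-]#[O+])<-[CH2:2]=[CH:1]1Cn1c(=O)/c(=C/CCC)[nH]c(=O)/c1=C/c1cccc(c1)OC`

We begin with the organic partner, a piperazinedione ring that carries a butylidene group, a methoxybenzylidene group and, on one ring nitrogen, an allyl group whose alkene carbons C1 and C2 are held side-on by cobalt Co6. `[CoH:6]<-1(<-[C-:3]#[O+])(<-[C-:5]#[O+])(<-[C-]#[O+])<-[CH2:2]=[CH:1]1Cn1c(=O)/c(=C/CCC)[nH]c(=O)/c1=C/c1cccc(c1)OC>>[Co:6](<-[C-:5]#[O+])(<-[C-]#[O+])([C@@H:1]([CH3:2])Cn1c(=O)/c(=C/CCC)[nH]c(/c1=C/c1cccc(OC)c1)=O)<-[C-:3]#[O+]`. C1 carries the methylene that leads to the ring nitrogen, and C2 is the terminal methylene of the allyl group. The step is a hydride shift from cobalt to the end carbon of a bound alkene. In the starting complex Co6 carries three carbon monoxide ligands. The geometries and energies were computed with OrbMol v2, which is a neural network potential; OrbMol v2 imitates ωB97M-V/def2-TZVPD, and a small network trained at this level on like steps corrected energies and geometries alike. Alongside those ligands sits H6, the atom in motion. C2-H6 forms while Co6-H6 and Co6-C2 turn into an agostic contact. In the drawn product, C2 has become a methyl group and C1 sits on Co6 as an alkyl carbon.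

The drawing leaves us several questions. Is the alkene ready for the shift? At the start the alkene is already lined up with the bond from Co6 to H6. How are the ligands placed on Co6? At the start C3 stands opposite H6 on Co6, and at the end it still stands opposite H6. One arrangement of the ligands was computed. Does H6 part from the metal once it reaches C2? At the end H6 and C2 are held by Co6 in an agostic contact that is not drawn. Which spin state carries the step? All three points were calculated with paired spins, as a singlet. What of the ring carbonyls and the other alkenes on the organic partner? No other reactive group of the molecule was examined.

Now we trace the shape, taking the forming bond first. C2-H6 is 1.62 Å at the top of the barrier and 1.21 Å in the final form. We turn to the contacts of the metal with the moving atoms. Co6-H6 moves from 1.48 Å through 1.50 Å at the top of the barrier to 1.66 Å. Co6-C2 passes from 2.22 Å in the starting form to 2.13 Å at the top of the barrier and to 2.15 Å in the final form. Next come the alkene carbons, which become an alkyl chain on cobalt. At the top of the barrier C1-C2 measures 1.40 Å; it is 1.36 Å in the starting form and 1.48 Å in the final form. Co6-C1 is 2.09 Å at the top of the barrier and 1.98 Å in the final form. Last, we check the carbonyl ligands. Co6-C3 passes from 1.80 Å in the starting form to 1.78 Å at the top of the barrier and to 1.74 Å in the final form. At the top of the barrier Co6-C5 comes to 1.80 Å; it is 1.78 Å in the starting form and 1.84 Å in the final form.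

Then we turn to the energies. Barriers are counted from the starting minimum, as gas-phase electronic energy. From there we climb to a saddle point 2.6 kcal/mol above the start. The barrier rests on a single initial conformer. The end lies 1.9 kcal/mol below the start. In one direction, forward or back, the barrier is near the method's error. Electronic energies contain no zero-point energy, and a hydrogen moves in this step. The calculation did not choose which carbon ends on cobalt; the drawing set it.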